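In the reaction as drawn, `[CH:9]#[N+:7][NH-:2].Clc1ccc(C[C:4]#[CH:8])cc1>>Clc1ccc(C[c:4]2[nH:2][n:7][cH:9][cH:8]2)cc1`, C9, N2 and C8 each carry one hydrogen, while C4 carries a methylene group that links it to a para-chlorophenyl ring. The step drawn here, read from left to right, is a 1,3-dipolar cycloaddition of a nitrile imine to an alkyne. The nitrile imine `[CH:9]#[N+:7][NH-:2]` is a chain of three heavy atoms: C9 stands at one end and is triple-bonded to N7, the central atom with the formal positive charge, and N2 stands at the other end with the formal negative charge. The alkyne `[CH:8]#[C:4]Cc1ccc(Cl)cc1` has its triple bond between C8, the terminal carbon, and C4, the internal carbon. The product `Clc1ccc(C[c:4]2[cH:8][cH:9][n:7][nH:2]2)cc1` is one neutral molecule, built on a five-membered ring with two adjacent nitrogen atoms, and its para-chlorobenzyl group stands on a ring carbon. Two bonds are new on the product side. C9-C8 joins the carbon end of the nitrile imine to the terminal alkyne carbon, and N2-C4 joins its nitrogen end to the internal alkyne carbon, the one with the methylene group. No bond breaks outright: C9-N7 and C8-C4, both triple on the reactant side, are drawn as bonds of the new ring on the product side.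

The two reaction energies told here are taken between the separate, relaxed molecules of the two sides, as the product side's energy less the reactant side's; everything here is at B3LYP-D3(BJ)/def2-SVP in the gas phase, the geometries and harmonic frequencies too; the class is one in which two molecules become one. This step's reaction energy is -111.2 kcal/mol in electronic energy and -104.0 kcal/mol with zero-point energy: a correction of +7.2 kcal/mol. Every vibration keeps some energy even at absolute zero, its zero-point energy; one molecule made from two has more vibrations than the two had together. For the 22,029 computed steps of whatever class in which two molecules become one, the largest with 28 non-hydrogen atoms, the corrections have their median at +4.5 kcal/mol; +3.4 kcal/mol to +5.6 kcal/mol holds four in five; a step of an unknown class can go by this: add 4.5 kcal/mol to its electronic reaction energy, give or take 1.1 kcal/mol. That count is mostly of cycloadditions, though, and a whole class of any kind can lie outside its margin. Within the class, over 384 counted steps, the correction has its median at +5.8 kcal/mol; +5.3 kcal/mol to +7.0 kcal/mol holds four of five; the step told here stands over that range. The reaction energy with zero-point energy of a further step of this class is estimated by its electronic reaction energy plus 5.8 kcal/mol, the margin being 1.2 kcal/mol, as far as that range reaches from the median; such a margin covers the correction alone and says nothing of how accurate either reaction energy is. Worked on this step, the rule by the count of molecules gives -106.7 kcal/mol; computed: -104.0 kcal/mol; 2.7 kcal/mol apart, outside the count's margin of 1.1 kcal/mol. The class's rule on this step: -111.2 kcal/mol plus 5.8 kcal/mol gives -105.4 kcal/mol, 1.4 kcal/mol from the computed -104.0 kcal/mol, outside the class's margin of 1.2 kcal/mol; on this step the class's rule is the closer of the two.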